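The question is how high the barrier of the step `CCC[NH2+:8][BH3-:1].C[C:4](CC(F)(F)F)=[O:9]>>CCC[NH:8][BH2:1].C[C@@H:4](CC(F)(F)F)[OH:9]` stands and what its transition state looks like. The forecaster could see the structures, the bonds that change, the level and the medium, and it could see no number of the calculation. The step drawn here, read from left to right, is a transfer of two hydrogens from an amine borane to a carbonyl group. Partner A is `[BH3-:1][NH2+:8]CCC`, which bears B1, H8, H1 and N8, and partner B is `C[C:4](=[O:9])CC(F)(F)F`, which bears C4 and O9. In partner A, N8 carries the propyl group, B1, H8 and one further hydrogen, while B1 carries H1 and two further hydrogens. In partner B, C4 carries O9, a methyl group and a methylene group, and the methylene group carries the trifluoromethyl group. As drawn, H8-O9 and H1-C4 form, while H8-N8 and B1-H1 break.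

The forecaster reasoned that the hydrogens on boron would be hydridic and that the carbonyl carbon would be electrophilic. It thought that the trifluoromethyl group would make C4 more receptive to the incoming hydrogen and would lower the barrier. The forecaster judged that the net effect of the propyl group on the barrier would be small. It inferred a figure for the barrier of an uncatalysed transfer to this activated ketone in the gas phase. The forecaster reasoned that the hydride movement would lead and that the proton movement would lag, because the new carbon-hydrogen bond would release most of the charge buildup. It expected H1 to stand fairly close to C4 at the transition state and H8 to stay essentially bound to N8 with a slight stretch. The forecaster concluded that the transition state would be central, with the hydride well across and the proton hardly moving.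

Now to the calculation, beginning with the separate molecules. It places the HOMO of partner A at -7.3 eV at B3LYP-D3(BJ)/def2-SVP and the LUMO of partner B at -1.0 eV at B3LYP-D3(BJ)/def2-SVP. The gap from the HOMO of partner B to the LUMO of partner A at B3LYP-D3(BJ)/def2-SVP, 7.8 eV, is larger than the gap from the HOMO of partner A to the LUMO of partner B at B3LYP-D3(BJ)/def2-SVP, 6.3 eV. Along the path the bonds change in one stage, through a saddle point with a single imaginary frequency of 640i cm-1.

The new bond at C4 reaches an H1-C4 distance of 1.11 Å at the product end of the path, and the saddle point has an H1-C4 distance of 1.36 Å at the transition state. The forecast of 1.52 Å for H1-C4 came out 0.16 Å too long. The bond at N8 has an H8-N8 distance of 1.03 Å at the reactant end of the path and, at the saddle point, an H8-N8 distance of 1.14 Å at the transition state. The forecast of 1.12 Å for H8-N8 came out 0.02 Å too short, which counts as a hit. Two other distances complete the geometry of the saddle point: an H8-O9 distance of 1.37 Å and a B1-H1 distance of 1.39 Å.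

How do the bonds stand in electronic terms? Charges are IAO charges and bond orders are Wiberg bond orders in the IAO basis, at B3LYP-D3(BJ)/def2-SVP. The optimised saddle point has C4-O9 with a bond order of 1.34 at the transition state and B1-N8 with a bond order of 0.92. Among the four bonds drawn as changing, the bond order of H8-O9 at the transition state, 0.28, is smaller than that of H1-C4, 0.45, and the bond order of B1-H1 at the transition state, 0.48, is smaller than that of H8-N8, 0.60. How far have these four come? H1-C4 has made 49% of its change in bond order at the transition state, and B1-H1 has made 51% of its change in bond order. H8-O9 has made 30% of its change in bond order, and H8-N8 has made 29% of its change in bond order. On average the four forming and breaking bonds stand at 39% of their change in bond order. The blind forecast that the transition state would be central does not hold: this is an early transition state.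

Between the partners, partner A has given up 0.30 e of charge at the transition state, and partner B has taken up 0.30 e of charge at the transition state. Atom by atom, the computed charges include H1 with a charge of -0.07 e at the reactant end of the path and H1 with a charge of 0.04 e at the transition state. For the carbonyl carbon they include C4 with a charge of 0.42 e at the reactant end of the path and C4 with a charge of 0.30 e at the transition state.

That leaves the energies. For these, the level is ωB97M-V/def2-TZVP//B3LYP-D3(BJ)/def2-SVP in the gas phase, the energies are given in electronic energy with zero-point energy and a barrier is counted from the separated molecules, unless something else is named. Across the step the calculation has a -19.2 kcal/mol reaction energy at ωB97M-V/def2-TZVP//B3LYP-D3(BJ)/def2-SVP in the gas phase, in electronic energy with zero-point energy, between the separate, relaxed molecules of the two sides. Keeping the structures of the saddle point and of the minima on both sides as B3LYP-D3(BJ)/def2-SVP gave them, the barrier in electronic energy with zero-point energy above the separated molecules in the gas phase is 3.5 kcal/mol at B3LYP-D3(BJ)/def2-TZVP, 2.4 kcal/mol at M06-2X/6-311+G(d,p) and 5.4 kcal/mol at ωB97M-V/def2-TZVP. The blind forecast of 22.0 kcal/mol for the barrier in electronic energy with zero-point energy above the separated molecules at ωB97M-V/def2-TZVP//B3LYP-D3(BJ)/def2-SVP in the gas phase came out 16.6 kcal/mol too high.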